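`C[c:5]1o[c:6](C)[c:8](C)[c:3]1N`

Which of the bonds C5-C6, C5-C3, C3-C8 and C6-C8 are made and broken in `C[c:5]1o[c:6](C)[c:8](C)[c:3]1N>>C[C@@:5]12O[C@:6]1(C)[C:8](C)=[C:3]2N`?

The bonds that change in this step: a carbon-carbon bond forms, an aromatic carbon-carbon bond becomes a double bond, two aromatic carbon-carbon bonds become single bonds and two aromatic carbon-oxygen bonds become single bonds; the members of its class, steps that start from one molecule, drawn from a public data set and recomputed here, share this pattern. For the class it counts which bonds change and which of them share an atom, nothing else in the molecule; no member has more than 10 non-hydrogen atoms.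

What is the starting molecule? It is a furan, a five-membered ring in which the oxygen is joined to C5 and C6, C5 to C3, C6 to C8, and C3 to C8. A methyl group sits on each of C5, C6 and C8, and an amino group sits on C3; no ring carbon carries a hydrogen.

What has to change in the ring? C5 and C6 are both bonded to the oxygen but not to each other, and C5-C6 forms. C5-C3 drops to a single bond, C6-C8 drops to a single bond, and C3-C8 rises to a double bond. No link between two atoms is lost.

What is new in the product? C5-C6 is shared by a three-membered ring, made of the oxygen, C5 and C6, and a four-membered carbon ring, made of C5, C6, C8 and C3. C5 and C6 each now bear four single bonds: to the oxygen, to each other, to a methyl group and to C3 or C8 respectively. The amino group now stands on one end of the ring double bond.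

Counted from the minimum at the reactant end of the path: electronic energies, gas phase, geometries from B3LYP-D3(BJ)/def2-SVP throughout.

This step's barrier reads 97.3 kcal/mol at B3LYP-D3(BJ)/def2-SVP and 96.5 kcal/mol at ωB97M-V/def2-TZVP, a move by -0.8 kcal/mol. The class's own record, 61 steps computed alike: a median move of -2.3 kcal/mol, eight of ten from -3.2 kcal/mol to -1.2 kcal/mol: this step lies over the upper end of that span. For a next step computed alike expect the barrier at ωB97M-V/def2-TZVP within 1.1 kcal/mol of its barrier at B3LYP-D3(BJ)/def2-SVP plus the class's median: in the class itself that held for eight of ten or more of the steps. This step's own barriers, 97.3 kcal/mol at B3LYP-D3(BJ)/def2-SVP and 96.5 kcal/mol at ωB97M-V/def2-TZVP, differ by 0.8 kcal/mol; with the median added the sum reads 95.0 kcal/mol and misses by 1.5 kcal/mol: outside the allowance; on this step the median added makes the miss larger, not smaller. This step is one of the 61 steps counted.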